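`c1cc([C:9]([C:3]2=[C:8]([CH3:2])CCC2)=[O:1])ccn1`

The carbonyl carbon C9 carries a pyridine ring and the oxygen O1, and its third neighbour is C3. C3 belongs to a five-membered carbon ring, where it is double-bonded to C8. C8 bears the methyl carbon C2, and H2 is one of the methyl hydrogens. As drawn, the reaction is `c1cc([C:9]([C:3]2=[C:8]([CH3:2])CCC2)=[O:1])ccn1>>c1cc(/[C:9](=[C:3]2\CCC[C:8]2=[CH2:2])[OH:1])ccn1`.

What changes between the two sides? H2-O1 forms and H2-C2 breaks. In the drawing C2-C8 rises to a double bond and C3-C9 rises to a double bond; C8-C3 drops to a single bond and C9-O1 drops to a single bond. As drawn, from left to right, this step is a [1,5] sigmatropic shift of hydrogen from a methyl group, cis to the carbonyl group, to the oxygen of an enone or enal, giving a dienol.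

What could be foreseen from these structures? The forecaster reasoned that the barrier would be set by a strong, unpolarized carbon-hydrogen bond and by a five-membered ring that would spread the two termini. The forecaster thought the dienol less stable than the ketone, and it reasoned that such an uphill step should have a transition state resembling the product. The carbon-hydrogen bond should stretch first, since the oxygen could capture the hydrogen only once it was loosened. One cyclic transition state with no intermediate was expected, so the path should run in a single stage.

Now the path itself. Energies are given in electronic energy at B3LYP-D3(BJ)/def2-SVP in the gas phase and a barrier is counted from the minimum at the reactant end of the path, unless something else is named. For the bonds, the bond orders are of Wiberg's kind, in the IAO basis.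

Where does H2 stand near the start of the stretch in which the bonds change? Once 1% of the stretch of the path in which the bonds change lies behind, the electronic energy at B3LYP-D3(BJ)/def2-SVP in the gas phase has come to 8.4 kcal/mol above the minimum at the reactant end of the path; H2-O1 measures 1.89 Å (bond order 0.04), H2-C2 measures 1.10 Å (0.89).

Where does the transition state lie? The transition state lies at 45% of the stretch of the path in which the bonds change. The blind forecast that the transition state would be late does not hold: the two forming and breaking bonds have made 54% of their change in bond order at the transition state, on average: by that measure (under 40% early, over 60% late) it is central; where it lies on the way, in per cent of the stretch, is another measure.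

How high is that saddle point? The climb comes out as a 30.9 kcal/mol barrier above the minimum at the reactant end of the path, in electronic energy at ωB97M-V/def2-TZVP//B3LYP-D3(BJ)/def2-SVP in the gas phase. On the path's own energies, the calculation gives a 26.8 kcal/mol barrier above the minimum at the reactant end of the path, in electronic energy at B3LYP-D3(BJ)/def2-SVP in the gas phase. The blind forecast of 37.0 kcal/mol for the barrier in electronic energy above the minimum at the reactant end of the path at B3LYP-D3(BJ)/def2-SVP in the gas phase lies 10.2 kcal/mol over the calculated value.

Do the two bonds at H2 change together or one after the other? At the transition state, H2-C2 and H2-O1 are about equally far along. H2-C2 reaches half of its change at 42% of the stretch of the path in which the bonds change, and H2-O1 reaches half of its change at 44% of that stretch. The blind forecast that H2-C2 would change before H2-O1 along the path stays open: the calculation does not settle it.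

Next, the shape of the path. The forecast that the path would run in one stage holds: along the path the bonds change in one stage.

Where do H2-O1 and H2-C2 stand beyond the transition state? Once 51% of the stretch of the path in which the bonds change lies behind, the electronic energy at B3LYP-D3(BJ)/def2-SVP in the gas phase has come to 25.6 kcal/mol above the minimum at the reactant end of the path; H2-O1 measures 1.14 Å (bond order 0.54), H2-C2 measures 1.48 Å (0.31).

The path goes on beyond the point at 51% of that stretch: the energy there is still 14.5 kcal/mol above the minimum at the product end of the path. The calculation gives a reaction energy that comes to 11.1 kcal/mol between the minima at the two ends of the path, in electronic energy at B3LYP-D3(BJ)/def2-SVP in the gas phase.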